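`C[Si](C)(C)C/[CH:4]=[CH:2]/[CH2:7][O:8][CH:5]=[CH2:3]`

Six atoms, C3, C5, O8, C7, C2 and C4, make up the ring in which the bonds change, and at the transition state this ring has the shape of a boat. As drawn, the reactant `C[Si](C)(C)C/[CH:4]=[CH:2]/[CH2:7][O:8][CH:5]=[CH2:3]` is an open-chain ether. On one side of O8 stands C5, a carbon with one hydrogen, doubly bonded to the terminal methylene carbon C3, which bears two hydrogens. On the other side of O8 stands the methylene carbon C7, joined to C2, and C2 is doubly bonded to C4. C2 bears one hydrogen. C4 bears one hydrogen and a trimethylsilylmethyl group, whose methylene carbon links C4 to a silicon atom with three methyl groups. That group and C7 are drawn trans across the double bond.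

In the reaction, C3-C4 forms, joining the terminal carbon of one arm to the silylmethyl-substituted alkene carbon of the other, and O8-C7 breaks, parting the oxygen from its methylene neighbour. In the same step C5-O8 rises to a double bond, C7-C2 rises to a double bond, C3-C5 drops to a single bond and C2-C4 drops to a single bond.

The product `C[Si](C)(C)C[C@@H:4]([CH2:3][CH:5]=[O:8])[CH:2]=[CH2:7]` is an open-chain aldehyde. C5, with its hydrogen, and O8 form the aldehyde group, and C3 is now a methylene carbon between this group and C4. C4 is a stereocentre, drawn in one configuration, with four different substituents: its hydrogen, the trimethylsilylmethyl group, the arm through C3 that ends in the aldehyde, and a vinyl group made of C2 and the terminal methylene carbon C7. The trimethylsilylmethyl group stands on C4 in both structures, and its silicon keeps all three methyl groups.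

This reaction's class has a card, which rests on 54 reactions of our own computing; each is, as drawn, a Claisen-type [3,3]-sigmatropic rearrangement of an allyl vinyl or allyl aryl ether, sulfide or amine, and has a path that joins its two ends; all of them are computed here along the path that passes through a boat-shaped saddle point, start from a 6-substituted allyl vinyl ether, and vary in the (E) group on the end carbon of the allyl part. A barrier counts from the minimum at the reactant end of the path; all energies are electronic, at ωB97M-V/def2-TZVP//B3LYP-D3(BJ)/def2-SVP in the gas phase. The card's median barrier is 37.1 kcal/mol, and eight of ten of its barriers lie between 35.6 kcal/mol and 38.0 kcal/mol. With each member left out in turn, the median of the others misses its barrier by 0.7 kcal/mol on the mean and comes within two kcal/mol for 93% of them. The card's estimate for this reaction, made without it, comes to 37.1 kcal/mol. The calculation gives a barrier of 36.1 kcal/mol. That lies inside the span of the card's middle eight tenths. The estimate missed by 1.0 kcal/mol, too high; that is about as large as the card's mean error of 0.7 kcal/mol. At the saddle point, for C3-C4 the card's middle eight tenths run from 2.40 Å to 2.48 Å, the card's estimate is 2.45 Å, the calculated length 2.45 Å; for O8-C7 the card's middle eight tenths run from 1.98 Å to 2.08 Å, the card's estimate is 2.03 Å, the calculated length 2.04 Å. As judged by how far its bonds have changed, the saddle point is central.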